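`F[C:5](=[CH2:3])[CH:1]=[O:8].C1C[CH:7]=[CH:2]1>>F[C:5]1=[CH:1][O:8][C@@H:7]2CC[C@@H:2]2[CH2:3]1`

`CC[C:5](=[CH2:3])[CH:1]=[O:8].C1C[CH:7]=[CH:2]1>>CC[C:5]1=[CH:1][O:8][C@H:7]2CC[C@H:2]2[CH2:3]1`

Read from left to right, both reactions drawn here are of one class: each is a hetero-Diels-Alder reaction of a heterodiene with an alkene.

The one change between the two structures sits on C5: the fluoro member has a fluorine atom there, the ethyl member an ethyl group. The rest of the drawing is shared. In both members the open-chain molecule is an unsaturated aldehyde: C3 is an end methylene carbon double-bonded to C5, and C5 is joined by a single bond to C1, the aldehyde carbon, which is double-bonded to O8. These four atoms make up the heterodiene. Its partner is cyclobutene, a four-membered carbon ring with its double bond between C2 and C7. Two bonds form: C3-C2 and O8-C7. C3-C5 drops to a single bond, C1-O8 drops to a single bond, C2-C7 drops to a single bond, and C5-C1 rises to a double bond. The changed group stands on an inner atom of the heterodiene that forms no new bond. C5 is directly next to C3, which gains a bond; O8, the other atom that gains one, lies beyond C1. Each product is a six-membered ring of C3, C5, C1, O8, C7 and C2, fused to the four-membered ring at C2-C7, with the fluorine atom or the ethyl group still on C5.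

The two barriers have the same kind of zero: the separated molecules; no structure is optimised anew in the solvent model: the geometries are the gas-phase ones; at 1.0 kcal/mol or less a gap counts as too close to call; all barriers here are electronic energies from one level, B3LYP-D3(BJ)/def2-SVP.

In the gas phase one finds a barrier of 15.3 kcal/mol for the fluoro member and of 17.0 kcal/mol for the ethyl member: the fluoro member has the lower barrier, by 1.7 kcal/mol.

In a conductor-like polarizable continuum model of toluene the calculation gives 15.5 kcal/mol for the fluoro member and 17.5 kcal/mol for the ethyl member; the gap is 2.0 kcal/mol, and the lower barrier is the fluoro member's.

The fluoro member's barrier moves by +0.2 kcal/mol from the gas phase to the conductor-like model of toluene, the ethyl member's by +0.5 kcal/mol; the gap between the two, counted as the ethyl member's barrier less the fluoro member's, changes from +1.7 kcal/mol to +2.0 kcal/mol, by 0.3 kcal/mol.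

With 110 pairs of 138 reactions of this class counted, the same change of medium moves a barrier by 0.5 kcal/mol in the median and a pair's gap by 0.2 kcal/mol, sizes without sign; eight of ten gaps move by 0.6 kcal/mol or less; among the 65 pairs with a called gap in the gas phase the order is the same in the conductor-like model of toluene for 63, the other way round for none and too close to call for 2; the count takes in this pair too.

Should a further pair of this class come up, the gap in the conductor-like model of toluene is estimated as the gap in the gas phase, plus or minus 0.6 kcal/mol in eight cases of ten; a barrier by itself moves by 0.5 kcal/mol in the median, at least twice as far as a gap (0.2 kcal/mol); none of these numbers says how accurate the continuum model is.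

This pair's own move of the gap, 0.3 kcal/mol, lies within the 0.6 kcal/mol that covers eight cases of ten; the order of the two holds, with the fluoro member the lower in the gas phase as in the conductor-like model of toluene.

How often such an estimate holds was counted on some computed cases of the class; for further cases it may hold less often.

The members are compared by their exo transition states, and the endo ones are left out. With the geometries unchanged, a better level, ωB97M-V/def2-TZVP, gives gas-phase barriers of 22.4 kcal/mol for the fluoro member and 23.9 kcal/mol for the ethyl member.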